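What does a change of one oxygen partner do to the barrier of a single substitution step? The substrate `c1c2n[c:5](nc(c2ccc1)N(C)c1ccc(OC)nc1)[Cl:6]` bears the chlorine Cl6 on C5, a ring carbon flanked by two ring nitrogens. Elsewhere on the same ring system stands a nitrogen carrying a methyl group and a methoxypyridine ring, and that part is common to both members. The isopropoxide `[O-:7]C(C)C` gives the reaction `c1(ccc(cn1)N(C)c1c2c(cccc2)n[c:5](n1)[Cl:6])OC.CC([O-:7])C>>[O:7](C(C)C)[c:5]1nc2ccccc2c(N(C)c2ccc(nc2)OC)n1.[Cl-:6]`. As drawn, C5-O7 forms, C5-Cl6 breaks and chloride leaves. The other member has the same substrate and takes the 4-fluorophenoxide `[c:4]1([O-:7])ccc(F)cc1` as partner, in `[Cl:6][c:5]1nc2c(cccc2)c(n1)N(C)c1cnc(cc1)OC.c1cc(F)cc[c:4]1[O-:7]>>n1c2c(cccc2)c(n[c:5]1[O:7][c:4]1ccc(F)cc1)N(c1cnc(OC)cc1)C.[Cl-:6]`. The bonds C5-O7 and C5-Cl6 are again the two that form and break. The change therefore lies entirely on the oxygen side. In the isopropoxide O7 is bonded to a carbon bearing two methyl groups, and in the 4-fluorophenoxide O7 is bonded to C4 of a benzene ring with fluorine opposite. Of the reacting atoms, O7 belongs to the changed partner, while C5 and Cl6 belong to the shared substrate. Does the barrier differ, and by how much? Do the two transition states differ at C5-O7, at C5-Cl6, or at both? And what of the energy of the whole step? Each step is an attack by an anion at a halogen-bearing aromatic carbon.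

In the energies that come next, the scale is gas-phase electronic energy, from the two partners' complex, except where stated. The neural network potential OrbMol v2 produced both energies and geometries. For the two partners, from the 4-fluorophenoxide member to the isopropoxide member the barrier goes down by 8.7 kcal/mol, from 10.3 kcal/mol to 1.6 kcal/mol. The path was traced from a single initial conformer.

The changed partner carries O7. The next bond to ask about is therefore the forming one. In the optimised saddle points, C5-O7 at the transition state of the 4-fluorophenoxide member, 1.81 Å, is shorter than that bond at the transition state of the isopropoxide member, 2.35 Å. The bond to the departing chlorine comes next: the calculation yields a C5-Cl6 distance of 1.75 Å at the transition state of the isopropoxide member, beside C5-Cl6 of length 1.78 Å at the transition state of the 4-fluorophenoxide member. How do the two reaction energies compare? In the calculation, the reaction energy from start to end of the path, with the products still together as one complex for the 4-fluorophenoxide member, -26.3 kcal/mol, is higher than that for the isopropoxide member, -47.2 kcal/mol. The potential was trained to match ωB97M-V in def2-TZVPD. A fit to DFT on similar steps lowered the energy of the saddle point by three tenths of a kcal/mol.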